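`[CH2:8]=[N+:9]=[N-:6].C/[CH:2]=[CH:4]/[N+](=O)[O-]`

Two bonds have to be made in this step: C8-C4 forms between the methylene carbon of `[CH2:8]=[N+:9]=[N-:6]` and the nitro-bearing carbon of `C/[CH:2]=[CH:4]/[N+](=O)[O-]`, and N6-C2 forms between the terminal nitrogen and the methyl-bearing carbon. No bond of either molecule is broken outright. As drawn, C4-C2 drops to a single bond, and C8-N9 drops to a single bond as well, while N9 and N6 remain joined in the product `C[C@@H:2]1[N:6]=[N:9][CH2:8][C@H:4]1[N+](=O)[O-]`. The product as drawn holds a ring of five atoms, with the methyl group and the nitro group on neighbouring ring carbons. At the saddle point the reacting atoms C8, N9, N6, C2 and C4 form a ring of five atoms.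

The structures say which bonds change; they give no energy. What this case can show is narrower than a verdict on methods. The saddle point and the minima on both sides were optimised at B3LYP-D3(BJ)/def2-SVP, and every other level enters as a single point on those geometries. Two questions are then open. How high is the barrier at each of the levels applied? How far does each value stand from that of the geometry's own level? As to convention, barriers are counted from the separated molecules; unless something else is named they are given in electronic energy, in the gas phase, at B3LYP-D3(BJ)/def2-SVP.

The optimisation level itself yields a barrier in electronic energy above the separated molecules at B3LYP-D3(BJ)/def2-SVP in the gas phase that comes to 9.6 kcal/mol. A single point with the same basis set returns a barrier in electronic energy above the separated molecules at B3LYP/def2-SVP//B3LYP-D3(BJ)/def2-SVP in the gas phase that comes to 16.1 kcal/mol. Next in the series comes a barrier in electronic energy above the separated molecules at M06-2X/6-31G(d)//B3LYP-D3(BJ)/def2-SVP in the gas phase that comes to 9.6 kcal/mol. Three levels share the remaining basis set. Among them stands a barrier in electronic energy above the separated molecules at PBE0-D3(BJ)/def2-TZVP//B3LYP-D3(BJ)/def2-SVP in the gas phase that comes to 10.3 kcal/mol. Beside it the calculation finds a barrier in electronic energy above the separated molecules at ωB97M-V/def2-TZVP//B3LYP-D3(BJ)/def2-SVP in the gas phase that comes to 12.9 kcal/mol. The series of barriers closes with a barrier in electronic energy above the separated molecules at ωB97X-D/def2-TZVP//B3LYP-D3(BJ)/def2-SVP in the gas phase that comes to 15.3 kcal/mol.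

The energy of the whole step is a separate matter. The geometry's own level has a reaction energy in electronic energy between the separate, relaxed molecules of the two sides at B3LYP-D3(BJ)/def2-SVP in the gas phase that comes to -33.1 kcal/mol. The single points supply a reaction energy in electronic energy between the separate, relaxed molecules of the two sides at B3LYP/def2-SVP//B3LYP-D3(BJ)/def2-SVP in the gas phase that comes to -27.3 kcal/mol and a reaction energy in electronic energy between the separate, relaxed molecules of the two sides at M06-2X/6-31G(d)//B3LYP-D3(BJ)/def2-SVP in the gas phase that comes to -42.4 kcal/mol. For the other three levels the computed values are a reaction energy in electronic energy between the separate, relaxed molecules of the two sides at PBE0-D3(BJ)/def2-TZVP//B3LYP-D3(BJ)/def2-SVP in the gas phase that comes to -38.8 kcal/mol, a reaction energy in electronic energy between the separate, relaxed molecules of the two sides at ωB97M-V/def2-TZVP//B3LYP-D3(BJ)/def2-SVP in the gas phase that comes to -38.8 kcal/mol and a reaction energy in electronic energy between the separate, relaxed molecules of the two sides at ωB97X-D/def2-TZVP//B3LYP-D3(BJ)/def2-SVP in the gas phase that comes to -36.1 kcal/mol.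

There remain the shifts of the barrier against the geometry's own level, taken in the same order. In electronic energy in the gas phase, the change from B3LYP-D3(BJ)/def2-SVP to B3LYP/def2-SVP//B3LYP-D3(BJ)/def2-SVP raises the barrier, counted from the separated molecules, by 6.5 kcal/mol. In electronic energy in the gas phase, the change from B3LYP-D3(BJ)/def2-SVP to M06-2X/6-31G(d)//B3LYP-D3(BJ)/def2-SVP moves the barrier, counted from the separated molecules, by 0.0 kcal/mol, which counts as about the same. In electronic energy in the gas phase, the change from B3LYP-D3(BJ)/def2-SVP to PBE0-D3(BJ)/def2-TZVP//B3LYP-D3(BJ)/def2-SVP moves the barrier, counted from the separated molecules, by 0.7 kcal/mol, which counts as about the same. In electronic energy in the gas phase, the change from B3LYP-D3(BJ)/def2-SVP to ωB97M-V/def2-TZVP//B3LYP-D3(BJ)/def2-SVP raises the barrier, counted from the separated molecules, by 3.3 kcal/mol. In electronic energy in the gas phase, the change from B3LYP-D3(BJ)/def2-SVP to ωB97X-D/def2-TZVP//B3LYP-D3(BJ)/def2-SVP raises the barrier, counted from the separated molecules, by 5.7 kcal/mol.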